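`CC(C)(C)[C:8]1=[CH:3][C@H:7](C)[S:4](=O)(=O)[CH2:5]1`

Bonds to account for, by label. C7-S4 and C5-S4 break, and S4 leaves the ring with both of its oxygens still attached. C7-C3 rises to a double bond, C8-C5 rises to a double bond, and C3-C8 drops to a single bond. The whole change, for later reference: `CC(C)(C)[C:8]1=[CH:3][C@H:7](C)[S:4](=O)(=O)[CH2:5]1>>CC(C)(C)[C:8](/[CH:3]=[CH:7]/C)=[CH2:5].O=[S:4]=O`.

The reactant is `CC(C)(C)[C:8]1=[CH:3][C@H:7](C)[S:4](=O)(=O)[CH2:5]1`. It is a five-membered ring of four carbons and one sulfur. Walking round from S4, I meet C5, then C8, then C3, then C7, and C7 closes back onto S4. S4 carries two oxygens, each drawn with a double bond. C5 is a methylene carbon with two hydrogens. C8 carries the tert-butyl group and has the ring double bond to C3. C3 carries one hydrogen. C7 carries one hydrogen and the methyl group, and it is the stereocentre of the ring as drawn. So the two carbons bonded to sulfur are C5, with only hydrogens on it, and C7, with the methyl group on it.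

One molecule gives two. The organic product is the open-chain diene `CC(C)(C)[C:8](/[CH:3]=[CH:7]/C)=[CH2:5]`, a chain running C5, C8, C3, C7. C5 is now its terminal methylene end. The tert-butyl group is still on C8, which is now an inner carbon of the diene. C3 still has its hydrogen. C7 keeps its hydrogen and its methyl group, and it is a stereocentre no longer. The methyl group on C7 and the carbon C8 sit on opposite sides of the double bond at C3, the (E) form as drawn. The other product is `O=[S:4]=O`, sulfur dioxide, made up of S4 and its two oxygens.

For this reaction's class there is a card, counted over 36 reactions that we computed ourselves; as drawn, each is a cheletropic loss of sulfur dioxide from a 3-sulfolene to a diene, and each has a path that joins its two ends; all of them are computed here along the path that forms the new stereogenic double bond in the (E) form, start from a 3-sulfolene with groups at position 2 or 5 and at position 3 or 4, and vary in the group on a double-bond carbon of 3-sulfolene, with a fixed methyl group on the saturated ring carbon on the far side of the double bond. At ωB97M-V/def2-TZVP//B3LYP-D3(BJ)/def2-SVP in the gas phase, all energies are electronic; a barrier counts from the minimum at the reactant end of the path. The card's median barrier is 32.4 kcal/mol, and eight of ten of its barriers lie between 31.3 kcal/mol and 33.3 kcal/mol. How far such an estimate carries, the members show: left out in turn and given the median of the others, they are missed by 0.7 kcal/mol on the mean; for 97% of them the estimate lies within two kcal/mol. Left out in its turn, this reaction is given 32.4 kcal/mol. Calculated, the barrier is 34.4 kcal/mol. Against the card's middle eight tenths this barrier lies over the span's upper end. The estimate missed by 2.0 kcal/mol, too low; that is larger than the card's mean error of 0.7 kcal/mol. At the saddle point, C7-S4: between 2.42 Å and 2.48 Å in eight of ten of the card's reactions, 2.46 Å by the card's estimate, 2.44 Å in the calculation; C5-S4: between 2.10 Å and 2.20 Å in eight of ten of the card's reactions, 2.14 Å by the card's estimate, 2.14 Å in the calculation. The saddle point is central, judged by how far the bond changes have come.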